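Take the ring on the left of this reaction and look at what it carries: `C[C:2]1=[C:1](c2ccc(Br)cc2)[CH2:9][N:6]=[N:3][CH2:7]1>>C[C:2]([C:1](c1ccc(Br)cc1)=[CH2:9])=[CH2:7].[N:6]#[N:3]`. What sits on the reacting atoms? C1 bears the bromophenyl group and C2 bears a methyl group, and the ring double bond joins these two carbons. Next to them stand two methylene carbons, C9 on C1 and C7 on C2. Each of these holds one nitrogen of the azo unit, and neither nitrogen has a substituent.

The step drawn here, read from left to right, is a retro-Diels-Alder loss of dinitrogen from a 3,6-dihydropyridazine to a diene.

What has to change? C9-N6 breaks, and so does C7-N3. C9-C1 rises to a double bond, C2-C7 rises to a double bond, and C1-C2 drops to a single bond. N3 and N6 leave as dinitrogen.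

How high should the climb be? A blind forecaster reasoned that electrons would shift around a closed loop in one concerted pericyclic event. It expected a barrier below that of a hydrocarbon retro-cycloaddition, because the departing fragment would be exceptionally stable dinitrogen. And how far should the energy fall? The forecaster argued that two weak carbon-nitrogen single bonds would be traded for a nitrogen-nitrogen triple bond and two new carbon-carbon pi bonds, and it expected a strongly negative reaction energy.

Now to the calculation. What follows is electronic energy at ωB97M-V/def2-TZVP on geometries from B3LYP-D3(BJ)/def2-SVP in the gas phase wherever nothing else is named, with each barrier counted from the reactant at its lowest located minimum. For this loss of dinitrogen you get a 14.7 kcal/mol barrier in electronic energy above the reactant at its lowest located minimum at ωB97M-V/def2-TZVP//B3LYP-D3(BJ)/def2-SVP in the gas phase. As for the climb itself, the blind forecast of 30.0 kcal/mol for the barrier in electronic energy above the reactant at its lowest located minimum at ωB97M-V/def2-TZVP//B3LYP-D3(BJ)/def2-SVP in the gas phase came out 15.3 kcal/mol too high.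

Is that one number the whole story? Keep the geometries and change the method: with the saddle point and the minima on both sides kept as optimised at B3LYP-D3(BJ)/def2-SVP, the barrier in electronic energy above the reactant at its lowest located minimum in the gas phase comes to 11.7 kcal/mol at B3LYP-D3(BJ)/def2-SVP, 10.9 kcal/mol at B3LYP-D3(BJ)/6-31G(d), 14.2 kcal/mol at M06-2X/6-31G(d), 16.0 kcal/mol at PBE0-D3(BJ)/def2-SVP and 14.7 kcal/mol at ωB97M-V/def2-TZVP. Take the changes one at a time. You start with the same functional on another basis: in electronic energy in the gas phase, the change from B3LYP-D3(BJ)/def2-SVP to B3LYP-D3(BJ)/6-31G(d)//B3LYP-D3(BJ)/def2-SVP moves the barrier, counted from the reactant at its lowest located minimum, by 0.8 kcal/mol, which counts as about the same. Now change both functional and basis: in electronic energy in the gas phase, the change from B3LYP-D3(BJ)/def2-SVP to M06-2X/6-31G(d)//B3LYP-D3(BJ)/def2-SVP raises the barrier, counted from the reactant at its lowest located minimum, by 2.5 kcal/mol. Change the functional alone, and in electronic energy in the gas phase, the change from B3LYP-D3(BJ)/def2-SVP to PBE0-D3(BJ)/def2-SVP//B3LYP-D3(BJ)/def2-SVP raises the barrier, counted from the reactant at its lowest located minimum, by 4.3 kcal/mol.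

What about a solvent? Start with one solvent, treated in two ways. Going from the gas phase to a conductor-like polarizable continuum model of toluene at B3LYP-D3(BJ)/def2-SVP, in electronic energy, raises the barrier, counted from the reactant at its lowest located minimum, by 1.2 kcal/mol. In the second treatment, going from the gas phase to the SMD (solvation model based on density) continuum model of toluene at B3LYP-D3(BJ)/def2-SVP, in electronic energy, raises the barrier, counted from the reactant at its lowest located minimum, by 1.8 kcal/mol. Now take another solvent, again in two ways. Going from the gas phase to a conductor-like polarizable continuum model of acetonitrile at B3LYP-D3(BJ)/def2-SVP, in electronic energy, raises the barrier, counted from the reactant at its lowest located minimum, by 2.2 kcal/mol. In the second treatment, going from the gas phase to the SMD (solvation model based on density) continuum model of acetonitrile at B3LYP-D3(BJ)/def2-SVP, in electronic energy, raises the barrier, counted from the reactant at its lowest located minimum, by 3.1 kcal/mol.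

Where does the step lead? You first meet a reaction energy of -30.5 kcal/mol in electronic energy between the minima at the two ends of the path at B3LYP-D3(BJ)/def2-SVP in the gas phase. You then read a reaction energy of -35.6 kcal/mol in electronic energy between the minima at the two ends of the path at ωB97M-V/def2-TZVP//B3LYP-D3(BJ)/def2-SVP in the gas phase. Finally you have a reaction energy of -34.8 kcal/mol in electronic energy between the separate, relaxed molecules of the two sides at ωB97M-V/def2-TZVP//B3LYP-D3(BJ)/def2-SVP in the gas phase. The blind forecast of -47.0 kcal/mol for the reaction energy in electronic energy between the separate, relaxed molecules of the two sides at ωB97M-V/def2-TZVP//B3LYP-D3(BJ)/def2-SVP in the gas phase came out 12.2 kcal/mol too low.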